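Start with the structures as drawn. The starting ether is `N#CC[C:4]([O:1][CH2:2][CH:9]=[CH2:5])=[CH2:6]`. Oxygen O1 joins two carbons. On one side stands C4, which carries a double bond to the methylene end C6 and, as its third neighbour, a cyanomethyl group. On the other side stands C2, a methylene carbon joined to C9, and C9 carries a double bond to the methylene end C5. The allyl chain C2, C9, C5 bears no substituent. The one group on the reacting atoms is the cyanomethyl group on C4, and its cyano carbon lies two bonds from C4, outside the reacting atoms.

Which bonds have to change? The step is `N#CC[C:4]([O:1][CH2:2][CH:9]=[CH2:5])=[CH2:6]>>N#CC[C:4](=[O:1])[CH2:6][CH2:5][CH:9]=[CH2:2]`. C6-C5 forms and O1-C2 breaks. C4-O1 rises to a double bond and C2-C9 rises to a double bond, while C6-C4 drops to a single bond and C9-C5 drops to a single bond. The atoms O1, C2, C9, C5, C6 and C4 take part. The product is the ketone `[CH2:2]=[CH:9][CH2:5][CH2:6][C:4](=[O:1])CC#N`, with the cyanomethyl group on the carbonyl carbon C4 and a double bond between C9 and C2 at the end of the chain.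

Is there a fork at all? Both paths make and break the same bonds and join the same two structures. They go by the shape of the transition state, where the reacting atoms form a ring of six atoms: a chair on one path, a boat on the other.

What should the structures alone lead one to think? The forecaster reasoned that the chair would keep the two allylic fragments staggered. It thought that the boat would force the terminal atoms to eclipse. It argued that this eclipsing would raise the energy. The forecaster assumed that the cyanomethyl group on C4 would behave the same in both paths. The forecaster judged that nothing in this molecule would stabilize the boat relative to the chair. The forecaster expected that the chair path would have the lower barrier. It judged how wide the gap would be.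

Now the barriers. Barriers are counted from the reactant at its lowest located minimum; unless something else is named they are given in electronic energy, in the gas phase, at ωB97M-V/def2-TZVP//B3LYP-D3(BJ)/def2-SVP. The blind forecast that the chair path would have the lower barrier holds: the barrier in electronic energy above the reactant at its lowest located minimum at ωB97M-V/def2-TZVP//B3LYP-D3(BJ)/def2-SVP in the gas phase on the chair path, 29.9 kcal/mol, is lower than that on the boat path, 33.9 kcal/mol.

Next comes the width of the separation. The blind forecast of 6.0 kcal/mol for the gap by which the chair path would lie below the other, both barriers taken in electronic energy above the reactant at its lowest located minimum at ωB97M-V/def2-TZVP//B3LYP-D3(BJ)/def2-SVP in the gas phase, came out 2.0 kcal/mol too large, which counts as a hit.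

In the calculation, the barrier in electronic energy above the reactant at its lowest located minimum at ωB97M-V/def2-TZVP//B3LYP-D3(BJ)/def2-SVP in the gas phase of the chair path lies 4.0 kcal/mol below that of the boat path. The chair path is favoured over the boat path, of the paths computed.

Where does the step end in energy on each path? The reaction energy in electronic energy between the separate, relaxed molecules of the two sides at ωB97M-V/def2-TZVP//B3LYP-D3(BJ)/def2-SVP in the gas phase on the boat path, -19.3 kcal/mol, and that on the chair path, -19.8 kcal/mol, are about the same.

What do the two transition states share? By bond order is meant the Wiberg bond order in the IAO basis, at B3LYP-D3(BJ)/def2-SVP. The transition state is central in both paths. The two paths are about the same in the mean share of their change in bond order that the two forming and breaking bonds have made and the share of its change in bond order that C6-C5 has made, all at the transition state.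

How do the breaking bond O1-C2 and the forming bond C6-C5 stand against each other? O1-C2 is further along than C6-C5 at the chair transition state, and at the boat transition state, O1-C2 is further along than C6-C5.

How far has O1-C2 come on each path? The share of its change in bond order that O1-C2 has made at the chair transition state, 53%, is smaller than that at the boat transition state, 59%.

One measure remains for the two saddle points, the synchronicity of the bond changes. The synchronicity at the chair transition state, 0.73, is larger than that at the boat transition state, 0.66.

The energies at the level of the optimised geometries give a second pair of barriers. The barrier in electronic energy above the reactant at its lowest located minimum at B3LYP-D3(BJ)/def2-SVP in the gas phase on the boat path, 27.2 kcal/mol, is higher than that on the chair path, 24.0 kcal/mol.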